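`F/[CH:3]=[CH:9]/[CH:7]=[CH2:4].c1coc([CH:5]=[O:1])n1>>F[C@H:3]1[CH:9]=[CH:7][CH2:4][O:1][C@H:5]1c1ncco1`

`CS/[CH:3]=[CH:9]/[CH:7]=[CH2:4].c1coc([CH:5]=[O:1])n1>>CS[C@@H:3]1[CH:9]=[CH:7][CH2:4][O:1][C@@H:5]1c1ncco1`

The two reactions shown share their class: either one, taken from left to right as drawn, is a hetero-Diels-Alder reaction of a diene with a heterodienophile.

One swap separates the two: the fluoro member has a fluorine on C3, and the methylthio member has a methylthio group on C3, joined through its sulfur. Left-hand side, each member: two molecules. One is an open chain of four carbons, C3, C9, C7, C4, drawn with double bonds at C3-C9 and C7-C4; C4 is the bare methylene end. The other is an aldehyde, its carbon C5 double-bonded to O1 and attached to a five-membered ring holding one oxygen and one nitrogen. Right-hand side, each member: one molecule, with a new six-membered ring running C3, C9, C7, C4, O1, C5, and the five-membered ring hanging off C5. The bond changes are the same in both members. C3-C5 forms, and C4-O1 forms. C3-C9 drops to a single bond, C7-C4 drops to a single bond, and C5-O1 drops to a single bond. C9-C7 rises to a double bond. The changed group sits directly on C3 on each side, on an atom whose bonds change. On the left, C3 is the end of the chain opposite C4. On the right, C3 is a ring carbon bonded to C9 and C5, one end of the new C3-C5 bond.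

A difference of 1.0 kcal/mol or less is too close to call; above that, the lower reaction energy is the more negative or less positive one; at neither level is a structure relaxed again: reactants and products stand as optimised at B3LYP-D3(BJ)/def2-SVP; either member's reaction energy is a difference between the separate, relaxed molecules of the two sides: right-hand side less left-hand side; the four reaction energies are electronic energies, computed for the gas phase.

Taken at B3LYP-D3(BJ)/def2-SVP, the reaction energy is -24.2 kcal/mol in the fluoro member's case and -23.1 kcal/mol in the methylthio member's; the difference comes to 1.1 kcal/mol, and the lower value belongs to the fluoro member.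

The reaction energies at ωB97M-V/def2-TZVP are -26.2 kcal/mol (the fluoro member) and -25.3 kcal/mol (the methylthio member); neither is named as the lower, since 0.9 kcal/mol is too close to call.

The methylthio member's reaction energy less the fluoro member's equals the energy of an exchange on paper, in which the methylthio member's reaction runs forwards and the fluoro member's backwards.

On going from B3LYP-D3(BJ)/def2-SVP to ωB97M-V/def2-TZVP the reaction energy of the fluoro member shifts by -2.0 kcal/mol, the one of the methylthio member by -2.2 kcal/mol; the difference between the two changes by 0.2 kcal/mol, from +1.1 kcal/mol to +0.9 kcal/mol.

In this class, where 1,499 pairs of 1,358 reactions are counted, 0.5 kcal/mol is the median size of a difference's change, 1.3 kcal/mol that of a reaction energy's shift; in eight pairs out of ten the change is 1.3 kcal/mol or less; of 1,075 pairs with a lower member at B3LYP-D3(BJ)/def2-SVP, that member is still the lower at ωB97M-V/def2-TZVP in 960, the other one in 2, and the call is too close in 113; this pair was itself counted for the class.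

Given a further pair from this class, the difference at B3LYP-D3(BJ)/def2-SVP serves as the estimate at ωB97M-V/def2-TZVP, to within 1.3 kcal/mol eight times out of ten; of the 1,075 ranked pairs the ranking survives in 960; one reaction energy alone shifts by 1.3 kcal/mol in the median, at least double the 0.5 kcal/mol of a difference; the 1.3 kcal/mol reflects how the differences scatter, not how accurate either level is.

For this pair the rule is off by 0.2 kcal/mol, a miss within the 1.3 kcal/mol that covers eight pairs in ten; at B3LYP-D3(BJ)/def2-SVP the lower reaction energy belongs to the fluoro member; at ωB97M-V/def2-TZVP the call is too close.

How often such an estimate holds was counted on some computed cases of the class; for further cases it may hold less often.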